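Question: for the endo addition of `[CH2:4]=[CH:3]C#N` to `C[C:7]1=[CH:8][CH:6]=[CH:2]C1`, how high is the barrier, and how does that number depend on the level at which it is evaluated?

At the saddle point the reacting atoms C7, C8, C6, C2, C3 and C4 form a ring of six atoms, and every bond that changes lies in it. The labelled equation is `C[C:7]1=[CH:8][CH:6]=[CH:2]C1.N#C[CH:3]=[CH2:4]>>C[C@@:7]12C[C@@H:2]([CH:6]=[CH:8]1)[C@@H:3](C#N)[CH2:4]2`. The diene `C[C:7]1=[CH:8][CH:6]=[CH:2]C1` carries its methyl group on C7, and its two drawn double bonds are C7-C8 and C6-C2, joined through C8-C6. The alkene `N#C[CH:3]=[CH2:4]` carries the cyano group on C3, while C4 is a plain methylene end. Two bonds form: C7-C4 closes between the methyl-bearing carbon and the methylene end, and C2-C3 closes between the other diene terminus and the cyano-bearing carbon. Within the diene, C7-C8 drops to a single bond, C6-C2 drops to a single bond, and C8-C6 rises to a double bond. In the alkene, C4-C3 drops to a single bond. The product `C[C@]12C=C[C@H](C1)[C@@H](C#N)C2` is bicyclic, with the methyl group at a bridgehead and one double bond left in the carbon frame.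

How high is the saddle point above the two separate molecules? A convention has to be fixed for that: the level is B3LYP-D3(BJ)/def2-SVP in the gas phase and the energies are given in electronic energy, unless something else is named; a barrier is counted from the separated molecules. The saddle point and the minima on both sides were optimised at that level alone, and every other level named below is a single point on those structures. The optimising level itself yields a barrier in electronic energy above the separated molecules at B3LYP-D3(BJ)/def2-SVP in the gas phase that comes to 9.0 kcal/mol. For the step as a whole the same treatment returns a -27.9 kcal/mol reaction energy in electronic energy between the separate, relaxed molecules of the two sides at B3LYP-D3(BJ)/def2-SVP in the gas phase.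

What does each further level make of the barrier? Take the other basis set with the same functional name at the start: set against B3LYP-D3(BJ)/def2-SVP, B3LYP-D3(BJ)/6-31G(d)//B3LYP-D3(BJ)/def2-SVP moves the barrier, counted from the separated molecules, by 0.5 kcal/mol, which counts as about the same, both in electronic energy in the gas phase. Next comes the level of the second functional name: set against B3LYP-D3(BJ)/def2-SVP, M06-2X/6-311+G(d,p)//B3LYP-D3(BJ)/def2-SVP raises the barrier, counted from the separated molecules, by 2.4 kcal/mol, both in electronic energy in the gas phase. Then come the two levels that share the third functional name, beginning with the basis set of the optimisation: set against B3LYP-D3(BJ)/def2-SVP, ωB97X-D/def2-SVP//B3LYP-D3(BJ)/def2-SVP raises the barrier, counted from the separated molecules, by 3.5 kcal/mol, both in electronic energy in the gas phase. With the other basis set of that pair, set against B3LYP-D3(BJ)/def2-SVP, ωB97X-D/6-311+G(d,p)//B3LYP-D3(BJ)/def2-SVP raises the barrier, counted from the separated molecules, by 4.9 kcal/mol, both in electronic energy in the gas phase. For the remaining level, set against B3LYP-D3(BJ)/def2-SVP, ωB97M-V/def2-TZVP//B3LYP-D3(BJ)/def2-SVP raises the barrier, counted from the separated molecules, by 4.9 kcal/mol, both in electronic energy in the gas phase. As the full answer for the barrier, with the saddle point and the minima on both sides kept as optimised at B3LYP-D3(BJ)/def2-SVP, the barrier in electronic energy above the separated molecules in the gas phase comes to 9.0 kcal/mol at B3LYP-D3(BJ)/def2-SVP, 8.5 kcal/mol at B3LYP-D3(BJ)/6-31G(d), 11.4 kcal/mol at M06-2X/6-311+G(d,p), 13.9 kcal/mol at ωB97M-V/def2-TZVP, 13.9 kcal/mol at ωB97X-D/6-311+G(d,p) and 12.5 kcal/mol at ωB97X-D/def2-SVP.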